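`C/[CH:5]=[CH:2]/[CH:1]=[CH2:9].CC(=O)/[CH:4]=[CH:3]/Cl`

Take the ring of six reacting atoms at the saddle point, C9, C1, C2, C5, C4 and C3, and read it off the reaction as drawn: `C/[CH:5]=[CH:2]/[CH:1]=[CH2:9].CC(=O)/[CH:4]=[CH:3]/Cl>>CC(=O)[C@H:4]1[C@@H:5](C)[CH:2]=[CH:1][CH2:9][C@@H:3]1Cl`. As drawn, from left to right, this step is a Diels-Alder reaction. What are the two molecules? The diene `[CH2:9]=[CH:1]/[CH:2]=[CH:5]/C` is an open carbon chain with the double bonds C9-C1 and C2-C5, joined by the single bond C1-C2; you see that C9 is a methylene end and that C5 carries a methyl group. The dienophile `CC(=O)/[CH:4]=[CH:3]/Cl` has the double bond C3-C4: C3 carries a chlorine atom, and C4 carries an acetyl group. Which bonds change as you read across the arrow? C9-C3 forms and C5-C4 forms. C9-C1 drops to a single bond, C2-C5 drops to a single bond, C3-C4 drops to a single bond, and C1-C2 rises to a double bond. What is new in the product? You now have a six-membered carbon ring whose one double bond is C1-C2; C9 is a ring methylene, and C3 bears the chlorine, C4 the acetyl group and C5 the methyl group, each as a new stereocentre. The two barriers told here count from the separated molecules; in this class two molecules meet at the saddle point; all at B3LYP-D3(BJ)/def2-SVP in the gas phase, the geometries and harmonic frequencies too. The zero-point energy is the vibrational energy left at absolute zero; the saddle point's share less the starting point's is added to the electronic barrier. A correction of +2.0 kcal/mol leads from this step's barrier of 10.0 kcal/mol in electronic energy to 12.0 kcal/mol with zero-point energy. 3,922 steps counted for the class: a median correction of +1.7 kcal/mol, four in five between +1.3 kcal/mol and +2.1 kcal/mol; this step's correction lies inside that range. Adding 1.7 kcal/mol to the electronic barrier of each of these steps gave the one with zero-point energy to within 0.4 kcal/mol in at least four cases in five: the margin to keep. The rule's answer for this step is 11.7 kcal/mol, the calculated barrier 12.0 kcal/mol; they part by 0.3 kcal/mol: inside the margin.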